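We begin with the ring of six reacting atoms at the saddle point of this step: `Br[c:3]1[cH:6][cH:2]o[cH:9]1.O=C1C=CC(=O)[CH:1]=[C:7]1Cl>>O=C1C=CC(=O)[C@@H:1]2[C@H:2]3O[C@H:9]([C:3](Br)=[CH:6]3)[C@:7]12Cl`. Walking round that ring, we meet C2, C6, C3, C9, C7 and C1, and then we are back at C2.

The step drawn here, read from left to right, is a Diels-Alder reaction.

Let us read the partners from the drawing. In `Br[c:3]1[cH:6][cH:2]o[cH:9]1`, C2 and C9 are the two carbons bonded to the ring oxygen, and C3 carries the bromine. In `O=C1C=CC(=O)[C:7](Cl)=[CH:1]1`, C1 and C7 share the ring double bond, C7 carries the chlorine, and each of the two stands next to a carbonyl carbon. Two bonds form, C2-C1 and C9-C7. In the drawn product, C6-C3 rises to a double bond, while C2-C6, C3-C9 and C1-C7 each drop to a single bond. The ring oxygen now bridges C2 and C9, and the bromine and chlorine stay on C3 and C7.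

The saddle point, which is endo, and the minima on both sides were optimised at B3LYP-D3(BJ)/def2-SVP in the gas phase. Every other level here is a single point on those structures. So, how high is this barrier, and what do the other levels make of the same saddle point? And what energy lies between the two sides?

What follows is electronic energy at B3LYP-D3(BJ)/def2-SVP in the gas phase, with each barrier counted from the separated molecules, wherever nothing else is named. The optimised structures give a barrier that comes to 13.5 kcal/mol above the separated molecules, in electronic energy at B3LYP-D3(BJ)/def2-SVP in the gas phase. One single point brings a barrier that comes to 26.1 kcal/mol above the separated molecules, in electronic energy at B3LYP/6-31G(d)//B3LYP-D3(BJ)/def2-SVP in the gas phase. Another single point on those structures yields a barrier that comes to 12.8 kcal/mol above the separated molecules, in electronic energy at PBE0-D3(BJ)/def2-TZVP//B3LYP-D3(BJ)/def2-SVP in the gas phase.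

Now we turn to the product side, `O=C1C=CC(=O)[C@@]2(Cl)[C@@H]3O[C@@H](C=C3Br)[C@@H]12`. The optimised structures give a -7.1 kcal/mol reaction energy between the separate, relaxed molecules of the two sides, in electronic energy at B3LYP-D3(BJ)/def2-SVP in the gas phase. Then comes a 3.8 kcal/mol reaction energy between the separate, relaxed molecules of the two sides, in electronic energy at B3LYP/6-31G(d)//B3LYP-D3(BJ)/def2-SVP in the gas phase. Next on the board we write a -11.1 kcal/mol reaction energy between the separate, relaxed molecules of the two sides, in electronic energy at PBE0-D3(BJ)/def2-TZVP//B3LYP-D3(BJ)/def2-SVP in the gas phase.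

Back to the barrier, then: how far does each single point stand from the level of the geometry? With B3LYP-D3(BJ)/def2-SVP as the reference, B3LYP/6-31G(d)//B3LYP-D3(BJ)/def2-SVP gives a barrier, counted from the separated molecules, that is 12.6 kcal/mol higher, in electronic energy in the gas phase. For the second single point, with B3LYP-D3(BJ)/def2-SVP as the reference, PBE0-D3(BJ)/def2-TZVP//B3LYP-D3(BJ)/def2-SVP moves the barrier, counted from the separated molecules, by no more than 0.7 kcal/mol, in electronic energy in the gas phase: the two values count as about the same.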